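Look at the step on the board: `Br[C:2]([CH:7]=[CH2:1])=[CH2:5].C/[CH:8]=[CH:4]/C=O>>C[C@@H:8]1[CH2:1][CH:7]=[C:2](Br)[CH2:5][C@H:4]1C=O`.

On seeing these structures, the forecaster reasoned that the aldehyde group would make the double bond C8-C4 electron poor. The step drawn here, read from left to right, is a Diels-Alder reaction. Partner A is `[CH2:1]=[CH:7][C:2](=[CH2:5])Br`, which bears C1, C2, C5 and C7, and partner B is `C/[CH:8]=[CH:4]/C=O`, which bears C4 and C8. Now read the drawing with me. C2 carries the bromine, C8 carries the methyl group and C4 carries the aldehyde group. Two bonds form, C1-C8 and C5-C4, and a ring of six carbons closes. C7-C2 rises to a double bond, while C1-C7, C2-C5 and C8-C4 drop to single bonds.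

Which end of the double bond C8-C4 should react more readily? The forecaster reasoned that C8 would hold the larger coefficient, since C4 carries the aldehyde group itself. It expected C8 to be the more reactive end, and it expected C1-C8 to be the shorter of the two forming bonds. The methyl group on C8 should slow that bond a little and stretch it slightly. The forecaster judged that the pull of the aldehyde group would still leave C5-C4 the longer one.

And how high should the climb be? The bromine on C2 was thought to make C5 the richer terminus. The forecaster reasoned that C5 would pair with the carbon bearing the aldehyde group, and it judged that pairing the less favourable one. That should put the barrier slightly above that of a plain diene with a plain enal. How far along the path should the saddle point stand? The forecaster pictured a transition state central on the path, neither very early nor close to the product.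

Now you can open the calculation. The level is ωB97X-D/def2-TZVP//B3LYP-D3(BJ)/def2-SVP in the gas phase, the energies are given in electronic energy and a barrier is counted from the separated molecules, unless something else is named. What does the path look like from end to end? The path runs in one stage, and the saddle point has a single imaginary frequency of 441i cm-1. The step as a whole comes with a -42.8 kcal/mol reaction energy at ωB97X-D/def2-TZVP//B3LYP-D3(BJ)/def2-SVP in the gas phase, in electronic energy, between the separate, relaxed molecules of the two sides. How high is the climb? The barrier in electronic energy above the separated molecules in the gas phase, always with the saddle point and the minima on both sides as optimised at B3LYP-D3(BJ)/def2-SVP, comes to 12.2 kcal/mol at B3LYP-D3(BJ)/def2-SVP, 21.9 kcal/mol at B3LYP/6-31G(d), 10.5 kcal/mol at PBE0-D3(BJ)/def2-SVP, 19.2 kcal/mol at ωB97M-V/def2-TZVP and 19.8 kcal/mol at ωB97X-D/def2-TZVP. The blind forecast of 21.5 kcal/mol for the barrier in electronic energy above the separated molecules at ωB97X-D/def2-TZVP//B3LYP-D3(BJ)/def2-SVP in the gas phase lies 1.7 kcal/mol over the calculated value and counts as a hit.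

What does it cost each partner to reach the saddle point? The electronic distortion energy of partner A at B3LYP-D3(BJ)/def2-SVP in the gas phase, 19.0 kcal/mol, is larger than that of partner B, 12.9 kcal/mol. Against those costs stands an electronic interaction energy of -19.6 kcal/mol between the two distorted partners at the transition state at B3LYP-D3(BJ)/def2-SVP in the gas phase. Which pair of frontier orbitals lies closer? The gap from the HOMO of partner A to the LUMO of partner B at B3LYP-D3(BJ)/def2-SVP, 5.0 eV, is smaller than the gap from the HOMO of partner B to the LUMO of partner A at B3LYP-D3(BJ)/def2-SVP, 5.6 eV. How much charge crosses between the partners? Bond orders are Wiberg bond orders in the IAO basis and charges are IAO charges, at B3LYP-D3(BJ)/def2-SVP. Partner A has given up 0.06 e of charge at the transition state, and partner B has taken up 0.06 e of charge at the transition state.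

Turn now to the geometry of the saddle point. The optimised structure has C1-C8 measuring 2.09 Å at the transition state. The forecast of 2.22 Å for C1-C8 is 0.13 Å longer than the calculated value and counts as a hit. For the other forming bond, you find C5-C4 measuring 2.45 Å. The forecast of 2.38 Å for C5-C4 is 0.07 Å shorter than the calculated value and counts as a hit. In the closed ring, the computed structure has C1-C8 measuring 1.55 Å at the product end of the path and C5-C4 measuring 1.55 Å.

How far have the bonds come at the saddle point? The two forming bonds show C1-C8 with a bond order of 0.44 at the transition state and C5-C4 with a bond order of 0.27. In the skeleton of partner A you see C7-C2 with a bond order of 1.35, C1-C7 with a bond order of 1.45 and C2-C5 with a bond order of 1.55, and partner B has C8-C4 with a bond order of 1.40. C1-C8 makes up 64% of the stretching of the two forming bonds in the imaginary mode, and C5-C4 makes up 36% of the stretching of the two forming bonds in the imaginary mode. Measured along the bond orders, C1-C8 has covered 44% of the way to its product bond order at the transition state, and C5-C4 has covered 28% of the way to its product bond order. On average the two forming bonds stand at 36% of their change in bond order. The blind forecast that the transition state would be central does not hold: the transition state is early.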